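`CN1[CH2:4][C:1](c2cccc(F)c2)=[C:7](C)[CH2:6]1`

Let us look at the board. The bonds to watch are H4-C4, C6-H6 and H4-H6, in the step as drawn: `CN1[CH2:4][C:1](c2cccc(F)c2)=[C:7](C)[CH2:6]1>>Cn1[cH:4][c:1](-c2cccc(F)c2)[c:7](C)[cH:6]1.[H][H]`. Reading the structures, H4-C4 and C6-H6 break, and H4-H6 forms as a new bond. The ring has five atoms: the nitrogen with its methyl group, C4 and C6 on either side of that nitrogen, and C1 and C7 joined by the double bond of the reactant. C1 bears the fluorophenyl group and C7 a methyl group. In the ring, C4-C1 and C7-C6 gain double-bond character, while C1-C7 loses some. The step drawn here, read from left to right, is a loss of dihydrogen from a five-membered ring (a 1,4-elimination across the ring).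

The saddle point and the minima on both sides were optimised at B3LYP-D3(BJ)/def2-SVP, and every other level we use is a single point on those geometries. How high does the saddle point stand above the reactant? How far does that number differ from level to level? For the numbers, energies are given in electronic energy at B3LYP-D3(BJ)/def2-SVP in the gas phase, unless something else is named, and a barrier is counted from the reactant at its lowest located minimum.

We begin with the shifts, and we start by keeping the basis set of the geometry's own level. The dispersion term comes up straight away: at B3LYP-D3(BJ)/def2-SVP, in electronic energy, the D3(BJ) dispersion term lowers the barrier, counted from the reactant at its lowest located minimum, by 1.6 kcal/mol. On that same basis set we now change the functional. Going from B3LYP-D3(BJ)/def2-SVP to ωB97X-D/def2-SVP//B3LYP-D3(BJ)/def2-SVP, in electronic energy in the gas phase, raises the barrier, counted from the reactant at its lowest located minimum, by 3.3 kcal/mol. Next we change the basis set and keep the dispersion term. Going from B3LYP-D3(BJ)/def2-SVP to B3LYP-D3(BJ)/6-31G(d)//B3LYP-D3(BJ)/def2-SVP, in electronic energy in the gas phase, raises the barrier, counted from the reactant at its lowest located minimum, by 2.8 kcal/mol. We stay on that basis set and take the dispersion term away. Going from B3LYP-D3(BJ)/def2-SVP to B3LYP/6-31G(d)//B3LYP-D3(BJ)/def2-SVP, in electronic energy in the gas phase, raises the barrier, counted from the reactant at its lowest located minimum, by 4.3 kcal/mol. Then we replace functional and basis set at once. Going from B3LYP-D3(BJ)/def2-SVP to M06-2X/6-311+G(d,p)//B3LYP-D3(BJ)/def2-SVP, in electronic energy in the gas phase, raises the barrier, counted from the reactant at its lowest located minimum, by 3.7 kcal/mol.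

Now the barriers themselves, in the same order. At the geometry's own level, the reactant faces a 45.7 kcal/mol barrier in electronic energy above the reactant at its lowest located minimum at B3LYP-D3(BJ)/def2-SVP in the gas phase. With the dispersion term taken away, the calculation has a 47.2 kcal/mol barrier in electronic energy above the reactant at its lowest located minimum at B3LYP/def2-SVP//B3LYP-D3(BJ)/def2-SVP in the gas phase. The next functional brings a 49.0 kcal/mol barrier in electronic energy above the reactant at its lowest located minimum at ωB97X-D/def2-SVP//B3LYP-D3(BJ)/def2-SVP in the gas phase. The change of basis set brings a 48.4 kcal/mol barrier in electronic energy above the reactant at its lowest located minimum at B3LYP-D3(BJ)/6-31G(d)//B3LYP-D3(BJ)/def2-SVP in the gas phase. Its partner on that basis set is a 50.0 kcal/mol barrier in electronic energy above the reactant at its lowest located minimum at B3LYP/6-31G(d)//B3LYP-D3(BJ)/def2-SVP in the gas phase. The final entry on the board is a 49.3 kcal/mol barrier in electronic energy above the reactant at its lowest located minimum at M06-2X/6-311+G(d,p)//B3LYP-D3(BJ)/def2-SVP in the gas phase.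

What about the two ends of the step, with the ring product and the dihydrogen apart from each other? In the same order, we write down a 5.9 kcal/mol reaction energy in electronic energy between the separate, relaxed molecules of the two sides at B3LYP-D3(BJ)/def2-SVP in the gas phase, and beside it a 3.9 kcal/mol reaction energy in electronic energy between the separate, relaxed molecules of the two sides at B3LYP/def2-SVP//B3LYP-D3(BJ)/def2-SVP in the gas phase. The next two entries are an 8.6 kcal/mol reaction energy in electronic energy between the separate, relaxed molecules of the two sides at ωB97X-D/def2-SVP//B3LYP-D3(BJ)/def2-SVP in the gas phase and an 8.0 kcal/mol reaction energy in electronic energy between the separate, relaxed molecules of the two sides at B3LYP-D3(BJ)/6-31G(d)//B3LYP-D3(BJ)/def2-SVP in the gas phase. The board closes with a 6.0 kcal/mol reaction energy in electronic energy between the separate, relaxed molecules of the two sides at B3LYP/6-31G(d)//B3LYP-D3(BJ)/def2-SVP in the gas phase and a 7.2 kcal/mol reaction energy in electronic energy between the separate, relaxed molecules of the two sides at M06-2X/6-311+G(d,p)//B3LYP-D3(BJ)/def2-SVP in the gas phase.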